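A: In `C/[CH:4]=[CH:5]/[CH2:7][CH2:1]/[CH:8]=[CH:2]/c1ccc(Cl)cc1>>C[C@@H:4]([CH:5]=[CH2:7])[C@H:2](c1ccc(Cl)cc1)[CH:8]=[CH2:1]`, the left side carries a methyl group on C4 and a chlorophenyl group on C2, and two methylene groups, C7 and C1, link the two alkene units.

B: Which bonds change as drawn?

A: C4-C2 forms and C7-C1 breaks. C5-C7 rises to a double bond, and C1-C8 rises to a double bond. C4-C5 drops to a single bond, and C8-C2 drops to a single bond.

B: On the right, then, does C4 hold the methyl group and the C5-C7 alkene, and C2 the chlorophenyl group and the C8-C1 alkene?

A: Yes.

A: As drawn, from left to right, this step is a Cope rearrangement.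

B: Where do the structures come from?

A: The saddle point and the minima on both sides were optimised at B3LYP-D3(BJ)/def2-SVP in gas phase, and every other level here is a single point on those geometries.

B: How high is the barrier at that level, and what do the other levels give?

A: What follows is electronic energy at B3LYP-D3(BJ)/def2-SVP in the gas phase, with each barrier counted from the reactant at its lowest located minimum, wherever nothing else is named. The transition state computed for this step is a boat; the chair lies lower in energy. The step faces a 39.5 kcal/mol barrier in electronic energy above the reactant at its lowest located minimum at B3LYP-D3(BJ)/def2-SVP in the gas phase.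

B: And with the other basis set for that functional?

A: On the same geometries, the step faces a 39.9 kcal/mol barrier in electronic energy above the reactant at its lowest located minimum at B3LYP-D3(BJ)/6-31G(d)//B3LYP-D3(BJ)/def2-SVP in the gas phase.

B: What about the next functional, on its two basis sets?

A: The step now faces a 47.1 kcal/mol barrier in electronic energy above the reactant at its lowest located minimum at M06-2X/6-31G(d)//B3LYP-D3(BJ)/def2-SVP in the gas phase. The second basis set brings a 45.7 kcal/mol barrier in electronic energy above the reactant at its lowest located minimum at M06-2X/def2-TZVP//B3LYP-D3(BJ)/def2-SVP in the gas phase.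

B: And the remaining two levels?

A: One of them assigns the step a 47.5 kcal/mol barrier in electronic energy above the reactant at its lowest located minimum at ωB97M-V/def2-TZVP//B3LYP-D3(BJ)/def2-SVP in the gas phase. The other assigns it a 48.6 kcal/mol barrier in electronic energy above the reactant at its lowest located minimum at ωB97X-D/def2-SVP//B3LYP-D3(BJ)/def2-SVP in the gas phase.

B: Now the reaction energies, in the same order of levels.

A: The step starts from an 8.1 kcal/mol reaction energy in electronic energy between the reactant and the product, each at its lowest located minimum at B3LYP-D3(BJ)/def2-SVP in the gas phase. Next comes an 8.3 kcal/mol reaction energy in electronic energy between the reactant and the product, each at its lowest located minimum at B3LYP-D3(BJ)/6-31G(d)//B3LYP-D3(BJ)/def2-SVP in the gas phase. The following pair opens with a 7.2 kcal/mol reaction energy in electronic energy between the reactant and the product, each at its lowest located minimum at M06-2X/6-31G(d)//B3LYP-D3(BJ)/def2-SVP in the gas phase, and then stands a 6.4 kcal/mol reaction energy in electronic energy between the reactant and the product, each at its lowest located minimum at M06-2X/def2-TZVP//B3LYP-D3(BJ)/def2-SVP in the gas phase. The last two entries are a 5.0 kcal/mol reaction energy in electronic energy between the reactant and the product, each at its lowest located minimum at ωB97M-V/def2-TZVP//B3LYP-D3(BJ)/def2-SVP in the gas phase, and then a 6.7 kcal/mol reaction energy in electronic energy between the reactant and the product, each at its lowest located minimum at ωB97X-D/def2-SVP//B3LYP-D3(BJ)/def2-SVP in the gas phase.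

B: How far does each barrier lie from the one at the geometry's own level?

A: Take them in turn. First, going from B3LYP-D3(BJ)/def2-SVP to B3LYP-D3(BJ)/6-31G(d)//B3LYP-D3(BJ)/def2-SVP, in electronic energy in the gas phase, moves the barrier, counted from the reactant at its lowest located minimum, by 0.4 kcal/mol: the two values count as about the same. Then, going from B3LYP-D3(BJ)/def2-SVP to M06-2X/6-31G(d)//B3LYP-D3(BJ)/def2-SVP, in electronic energy in the gas phase, raises the barrier, counted from the reactant at its lowest located minimum, by 7.6 kcal/mol.

B: And the level with the second basis set?

A: Here, going from B3LYP-D3(BJ)/def2-SVP to M06-2X/def2-TZVP//B3LYP-D3(BJ)/def2-SVP, in electronic energy in the gas phase, raises the barrier, counted from the reactant at its lowest located minimum, by 6.2 kcal/mol.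

B: The last two?

A: For the first of them, going from B3LYP-D3(BJ)/def2-SVP to ωB97M-V/def2-TZVP//B3LYP-D3(BJ)/def2-SVP, in electronic energy in the gas phase, raises the barrier, counted from the reactant at its lowest located minimum, by 8.0 kcal/mol. For the second, going from B3LYP-D3(BJ)/def2-SVP to ωB97X-D/def2-SVP//B3LYP-D3(BJ)/def2-SVP, in electronic energy in the gas phase, raises the barrier, counted from the reactant at its lowest located minimum, by 9.1 kcal/mol.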